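`[CH:9]#[N+:1][O-:4].c1coc([CH:6]=[S:8])n1`

How high is the barrier of the step below, and what does that number become as the kind of energy quoted changes?

The ring in which the bonds change holds five atoms, C9, N1, O4, C6 and S8, and the reaction as drawn is `[CH:9]#[N+:1][O-:4].c1coc([CH:6]=[S:8])n1>>c1coc([C@@H:6]2[O:4][N:1]=[CH:9][S:8]2)n1`. As drawn, from left to right, this step is a 1,3-dipolar cycloaddition of a nitrile oxide to a thiocarbonyl group. In the left-hand molecule, C9 carries a hydrogen and is triple-bonded to N1; N1 bears the formal positive charge and is joined to O4, which bears the formal negative charge. In the other molecule, C6 is double-bonded to S8 and is attached to a five-membered ring containing oxygen and nitrogen. C9 and O4 are the two ends of a three-atom chain, and S8 and C6 are the atoms they reach, so a ring closes. Two bonds form, C9-S8 and O4-C6. S8-C6 drops to a single bond, and C9-N1, drawn triple on the left, is drawn double in the product.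

How high is the saddle point on the way to this ring? What does that height become when zero-point energy, enthalpy and free energy replace the bare electronic energy? And what does the choice of standard state do to it?

What follows is electronic energy at ωB97M-V/def2-TZVP on geometries from B3LYP-D3(BJ)/def2-SVP in the gas phase wherever nothing else is named, with each barrier counted from the separated molecules. For this step the calculation finds a barrier in electronic energy above the separated molecules at ωB97M-V/def2-TZVP//B3LYP-D3(BJ)/def2-SVP in the gas phase that comes to 5.2 kcal/mol. The zero-point energy comes next, and with it the step has a barrier in electronic energy with zero-point energy above the separated molecules at ωB97M-V/def2-TZVP//B3LYP-D3(BJ)/def2-SVP in the gas phase that comes to 6.3 kcal/mol.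

The enthalpy of activation is the enthalpy of the saddle point minus that of the separated molecules, which includes zero-point energy, thermal energy and the pressure-volume term. Here the step shows a barrier in enthalpy above the separated molecules at ωB97M-V/def2-TZVP//B3LYP-D3(BJ)/def2-SVP in the gas phase that comes to 5.5 kcal/mol. Going from electronic energy to enthalpy at B3LYP-D3(BJ)/def2-SVP in the gas phase moves the barrier, counted from the separated molecules, by 0.3 kcal/mol, which counts as about the same.

Free energy is the next kind, in its harmonic treatment, and the step then has a barrier in free energy (harmonic, 1 atm) above the separated molecules at ωB97M-V/def2-TZVP//B3LYP-D3(BJ)/def2-SVP in the gas phase that comes to 16.8 kcal/mol. Going from electronic energy to free energy (harmonic, 1 atm) at B3LYP-D3(BJ)/def2-SVP in the gas phase raises the barrier, counted from the separated molecules, by 11.6 kcal/mol.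

The treatment of the low modes is the next choice, and it brings a barrier in free energy (low modes after Grimme, 1 atm) above the separated molecules at ωB97M-V/def2-TZVP//B3LYP-D3(BJ)/def2-SVP in the gas phase that comes to 17.4 kcal/mol. Going from electronic energy to free energy (low modes after Grimme, 1 atm) at B3LYP-D3(BJ)/def2-SVP in the gas phase raises the barrier, counted from the separated molecules, by 12.2 kcal/mol.

The last choice is the standard state. With harmonic modes the calculation arrives at a barrier in free energy (harmonic, 1 M) above the separated molecules at ωB97M-V/def2-TZVP//B3LYP-D3(BJ)/def2-SVP in the gas phase that comes to 14.9 kcal/mol. With the low modes treated after Grimme, the step has a barrier in free energy (low modes after Grimme, 1 M) above the separated molecules at ωB97M-V/def2-TZVP//B3LYP-D3(BJ)/def2-SVP in the gas phase that comes to 15.5 kcal/mol.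

Where does the step lead? It ends with a reaction energy of -39.7 kcal/mol in electronic energy between the minima at the two ends of the path at ωB97M-V/def2-TZVP//B3LYP-D3(BJ)/def2-SVP in the gas phase. The geometry level gives a reaction energy of -28.9 kcal/mol in electronic energy between the minima at the two ends of the path at B3LYP-D3(BJ)/def2-SVP in the gas phase.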